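Let us start at the board with what is drawn. The alkene `[CH2:4]=[C:8](COC)C(=O)OC` has two different ends: C4 is a bare methylene end, while C8 carries an ester group and a methoxymethyl group. Its partner `[N-:6]=[N+:3]=[O:7]` is a chain of three atoms, with N3 in the middle, N6 at one end and O7 at the other. In the product `COC[C@@:8]1(C(=O)OC)[CH2:4][O:7][N:3]=[N:6]1`, O7 is joined to C4 and N6 is joined to C8. The bonds O7-C4 and N6-C8 form, C4-C8 and N3-O7 each drop to a single bond, and a ring of five atoms closes.

The step drawn here, read from left to right, is a 1,3-dipolar cycloaddition of nitrous oxide to an alkene.

From the structures, the forecaster reasoned that this dipole would be an exceptionally sluggish partner. It expected the bending of so stable a chain to cost a great deal before any new bonding paid it back. The forecaster reasoned that the ester group on C8 should make the alkene a somewhat better partner than a plain olefin. It expected the methoxymethyl group to work against this, since C8 would become quaternary.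

For the overall energy, the forecaster reasoned that trading two pi bonds for two sigma bonds would normally pay well. It expected the stabilization given up by the dipole to take part of that back. It also expected the weak oxygen-nitrogen linkage and the new quaternary center to take a further part. The step should then run downhill, though only moderately.

Before we write any energy on the board, we fix our terms. The level is ωB97M-V/def2-TZVP//B3LYP-D3(BJ)/def2-SVP in the gas phase and the energies are given in electronic energy, unless something else is named; a barrier is counted from the separated molecules.

At the saddle point the calculation finds a 29.2 kcal/mol barrier in electronic energy above the separated molecules at ωB97M-V/def2-TZVP//B3LYP-D3(BJ)/def2-SVP in the gas phase. The blind forecast of 27.0 kcal/mol for the barrier in electronic energy above the separated molecules at ωB97M-V/def2-TZVP//B3LYP-D3(BJ)/def2-SVP in the gas phase was 2.2 kcal/mol too low.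

On the product side we have a -8.9 kcal/mol reaction energy in electronic energy between the separate, relaxed molecules of the two sides at ωB97M-V/def2-TZVP//B3LYP-D3(BJ)/def2-SVP in the gas phase. The blind forecast of -15.0 kcal/mol for the reaction energy in electronic energy between the separate, relaxed molecules of the two sides at ωB97M-V/def2-TZVP//B3LYP-D3(BJ)/def2-SVP in the gas phase was 6.1 kcal/mol too low.

Now we stay at this one saddle point and change the kind of energy we quote. With zero-point energy included, we reach a 30.4 kcal/mol barrier in electronic energy with zero-point energy above the separated molecules at ωB97M-V/def2-TZVP//B3LYP-D3(BJ)/def2-SVP in the gas phase. Enthalpy brings us to a 29.5 kcal/mol barrier in enthalpy above the separated molecules at ωB97M-V/def2-TZVP//B3LYP-D3(BJ)/def2-SVP in the gas phase.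

The harmonic treatment comes to a 41.7 kcal/mol barrier in free energy (harmonic, 1 atm) above the separated molecules at ωB97M-V/def2-TZVP//B3LYP-D3(BJ)/def2-SVP in the gas phase. The free energy of activation is what separates the transition state from the reactants in their standard state, and it is the quantity that enters the rate constant. Treating the low modes after Grimme, we write down a 42.0 kcal/mol barrier in free energy (low modes after Grimme, 1 atm) above the separated molecules at ωB97M-V/def2-TZVP//B3LYP-D3(BJ)/def2-SVP in the gas phase. With the standard state changed, the harmonic route stands at a 39.8 kcal/mol barrier in free energy (harmonic, 1 M) above the separated molecules at ωB97M-V/def2-TZVP//B3LYP-D3(BJ)/def2-SVP in the gas phase, and the Grimme route stands at a 40.1 kcal/mol barrier in free energy (low modes after Grimme, 1 M) above the separated molecules at ωB97M-V/def2-TZVP//B3LYP-D3(BJ)/def2-SVP in the gas phase.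

Next we keep the structures and change the method. On the geometries optimised at B3LYP-D3(BJ)/def2-SVP, the saddle point's and those of the minima on both sides, the barrier in electronic energy above the separated molecules in the gas phase comes to 24.2 kcal/mol at B3LYP-D3(BJ)/def2-SVP, 21.9 kcal/mol at B3LYP-D3(BJ)/6-31G(d), 26.5 kcal/mol at M06-2X/6-31G(d), 32.4 kcal/mol at ωB97X-D/def2-TZVP and 29.2 kcal/mol at ωB97M-V/def2-TZVP. Now we take these one at a time against the method of the geometry. First, in electronic energy in the gas phase, the change from B3LYP-D3(BJ)/def2-SVP to B3LYP-D3(BJ)/6-31G(d)//B3LYP-D3(BJ)/def2-SVP lowers the barrier, counted from the separated molecules, by 2.3 kcal/mol. Next, in electronic energy in the gas phase, the change from B3LYP-D3(BJ)/def2-SVP to M06-2X/6-31G(d)//B3LYP-D3(BJ)/def2-SVP raises the barrier, counted from the separated molecules, by 2.3 kcal/mol. Finally, in electronic energy in the gas phase, the change from B3LYP-D3(BJ)/def2-SVP to ωB97X-D/def2-TZVP//B3LYP-D3(BJ)/def2-SVP raises the barrier, counted from the separated molecules, by 8.2 kcal/mol.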